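The structures as drawn place an allyl ether beside the reacting ring carbon: `O(C[CH:7]=[CH2:6])c1[c:3]c(/C=C2/C(=O)c3c(O2)cc(OC)c(OC)c3)ccc1CN(Cc1ccccc1OC)C>>O(C)c1c(OC)cc2c(c1)O/C(=C\c1ccc(CN(Cc3c(OC)cccc3)C)c3OC[CH:7][CH2:6][c:3]31)C2=O`. C3 is an aromatic ring carbon that carries no substituent. One of its ring neighbours bears the ether oxygen, and a methylene links that oxygen to C7, the inner alkene carbon. C6 is the terminal alkene carbon. The other ring neighbour of C3 bears the alkenyl link to the fused ketone. What happens here is a closure of a six-membered ring by an aryl radical on an allyl group. C6-C3 forms as the new bond, and C6-C7 becomes a single bond.

The forecaster reasoned that an aryl radical would be very reactive and that the addition should be strongly exothermic. It expected an early transition state with a long forming bond. It thought that attack at C6 would be favourable, since the spin would develop on C7. The short tether should add a cost, since it would have to twist the allyl group and would hinder the approach of the radical's in-plane orbital to C6. The forecaster judged that the remote amine and the conjugated substituent should matter only slightly. It reasoned that the tether should compress the forming bond slightly.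

OrbMol v2 (a neural network potential) produced both energies and geometries. Gas-phase electronic energy is meant, counted from the minimum on the reactant side. The alkene unit shows C6-C7 of length 1.32 Å at the reactant end. The forming bond appears with C6-C3 at 2.28 Å at the transition state, and the alkene unit has a C6-C7 distance of 1.35 Å in the transition state. The guess of 2.32 Å for C6-C3 was 0.04 Å too long. The closed ring carries a C6-C3 separation of 1.51 Å at the path's end and a C6-C7 distance of 1.49 Å at the product end of the path.

The closure has a barrier of 8.6 kcal/mol. The blind forecast of 7.5 kcal/mol for the barrier lay 1.1 kcal/mol too low. Overall, the step comes with a -34.8 kcal/mol reaction energy, from one end of the path to the other. The path was followed from a single starting conformer. The potential aims to copy ωB97M-V with def2-TZVPD.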